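The forecaster reasoned at first sight that the acetyl group would pull density away from the anionic nitrogen beside it. Which structures prompted that thought? The step is drawn as `CC(=O)[N-:8][N+:3](C)=[CH2:5].N#CC[C:6]#[CH:7]>>CC(=O)[N:8]1[N:3](C)[CH2:5][C:6](CC#N)=[CH:7]1`. As drawn, from left to right, this step is a 1,3-dipolar cycloaddition of an azomethine imine to an alkyne. Partner A is `[CH2:5]=[N+:3](C)[N-:8]C(C)=O`, which bears N3, C5 and N8, and partner B is `[CH:7]#[C:6]CC#N`, which bears C6 and C7.

N3 carries a methyl group and stands between C5, a methylene end, and N8, which bears the acetyl group. C6 carries the cyanomethyl group and C7 carries a hydrogen. C5-C6 and N8-C7 are the new bonds, C5-N3 drops to a single bond, and C6-C7 drops to a double bond. The product holds a five-membered ring.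

What can be asked of these structures alone? The opening question is how the two new bonds would compare. The forecaster reasoned that the filled orbital of partner A would meet the empty orbital of partner B. It reasoned that C5 should carry the larger coefficient of that filled orbital because the acetyl group would draw density off N8, but that ranking is mistaken: in an azomethine imine the larger coefficient lies on the end nitrogen, here N8. From its mistaken premise, the forecaster expected C5-C6 to stand noticeably more advanced at the transition state. N8-C7 was expected to trail at a longer distance because it would involve the deactivated nitrogen.

Where should the saddle point sit along the path? The forecaster reasoned that ring formation with loss of two pi bonds would be strongly exothermic, and that the transition state should therefore lie early.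

How high should the barrier be? The forecaster judged that the acetyl group would deactivate the dipole, while the cyano group should activate the alkyne only weakly by induction. It concluded that these two effects would roughly balance.

Each of those points needs a number. Does the path pause anywhere? The path runs in one stage, and the saddle point has a single imaginary frequency of 335i cm-1.

How long are the new bonds at that point? The calculation finds C5-C6 measuring 2.32 Å at the transition state. The forecast of 2.20 Å for C5-C6 was 0.12 Å too short, which counts as a hit. The optimised structure also has N8-C7 measuring 2.23 Å. The forecast of 2.45 Å for N8-C7 was 0.22 Å too long. The guess that N8-C7 would trail at a longer distance than C5-C6 did not hold. What is the yardstick for those distances? It is C5-C6 measuring 1.51 Å at the product end of the path, beside N8-C7 measuring 1.40 Å.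

How much of the change in bonding do the distances stand for? Here the charges are IAO charges and the bond orders are of Wiberg's kind, in the IAO basis, at B3LYP-D3(BJ)/def2-SVP. The bond order of C5-C6 at the transition state, 0.27, and that of N8-C7, 0.27, are about the same. C5-C6 has covered 26% of the way to its product bond order at the transition state, and N8-C7 has covered 24% of the way to its product bond order. On average the two forming bonds stand at 25% of their change in bond order. The blind forecast that the transition state would be early holds: the saddle point is early.

Does charge pass between the molecules on the way there? Partner A has given up 0.09 e of charge at the transition state, and partner B has taken up 0.09 e of charge at the transition state.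

Energies come next, and the level is ωB97M-V/def2-TZVP//B3LYP-D3(BJ)/def2-SVP in the gas phase, the energies are given in electronic energy and a barrier is counted from the separated molecules, unless something else is named. What does it cost to bring each molecule into its saddle-point shape? The electronic distortion energy of partner A at B3LYP-D3(BJ)/def2-SVP in the gas phase, 11.9 kcal/mol, is larger than that of partner B, 9.4 kcal/mol. Once the distorted partners meet, the calculation has an electronic interaction energy of -15.1 kcal/mol between the two distorted partners at the transition state at B3LYP-D3(BJ)/def2-SVP in the gas phase. And the whole step? The drawn change comes with a -66.3 kcal/mol reaction energy at ωB97M-V/def2-TZVP//B3LYP-D3(BJ)/def2-SVP in the gas phase, in electronic energy, between the separate, relaxed molecules of the two sides.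

What does a surrounding medium add? At B3LYP-D3(BJ)/def2-SVP, in electronic energy, the SMD (solvation model based on density) continuum model of acetonitrile in place of the gas phase raises the barrier, counted from the separated molecules, by 3.0 kcal/mol. Likewise, at B3LYP-D3(BJ)/def2-SVP, in electronic energy, the SMD (solvation model based on density) continuum model of toluene in place of the gas phase raises the barrier, counted from the separated molecules, by 1.5 kcal/mol.

How high, then, is the barrier itself? Keeping the structures of the saddle point and of the minima on both sides as B3LYP-D3(BJ)/def2-SVP gave them, the barrier in electronic energy above the separated molecules in the gas phase is 6.1 kcal/mol at B3LYP-D3(BJ)/def2-SVP, 14.0 kcal/mol at B3LYP/6-31G(d), 10.1 kcal/mol at M06-2X/6-311+G(d,p), 12.2 kcal/mol at ωB97X-D/def2-TZVP and 11.3 kcal/mol at ωB97M-V/def2-TZVP. The blind forecast of 15.0 kcal/mol for the barrier in electronic energy above the separated molecules at ωB97M-V/def2-TZVP//B3LYP-D3(BJ)/def2-SVP in the gas phase was 3.7 kcal/mol too high.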